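`Clc1ccc([C@@:9]23[CH:3]=[CH:10][C@@H:4]([CH:6]=[CH:11]2)[CH2:5][CH2:2]3)cc1>>Clc1ccc(-[c:9]2[cH:3][cH:10][cH:4][cH:6][cH:11]2)cc1.[CH2:5]=[CH2:2]`

`c1coc([C@@:9]23[CH:3]=[CH:10][C@@H:4]([CH:6]=[CH:11]2)[CH2:5][CH2:2]3)c1>>c1coc(-[c:9]2[cH:3][cH:10][cH:4][cH:6][cH:11]2)c1.[CH2:5]=[CH2:2]`

The pair shown is made of two reactions of a single class: from left to right as drawn, a retro-Diels-Alder loss of an alkene from a bicyclooctadiene to an arene each time.

The 4-chlorophenyl member and the 2-furyl member share one core. On the left-hand side of each stands a single molecule, a bicyclic cage with two bridgehead carbons, C9 and C4. Three bridges link them: C3 and C10 joined by a double bond, C11 and C6 joined by a double bond, and the saturated pair C2 and C5. On the right-hand side of each stand two molecules: ethene, made of C5 and C2, and a benzene ring made of C9, C3, C10, C4, C6 and C11. Two bonds are gone on the right: C9-C2 and C4-C5. C5-C2 rises to a double bond. C9-C3, C9-C11, C10-C4 and C4-C6 gain double-bond character, and C3-C10 and C6-C11, drawn double on the left, are ring bonds of the benzene ring on the right.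

The one group that is changed is the group on C9. In the 4-chlorophenyl member it is a benzene ring with chlorine on the carbon opposite the point of attachment. The 2-furyl group is a five-membered ring holding one oxygen, attached through the carbon next to that oxygen. On the left-hand side this group sits directly on C9, one end of the C9-C2 bond that is gone on the right. On the right-hand side it is again on C9, now a carbon of the benzene ring.

The structures of reactants and products were optimised once, in the gas phase, and both media use them; lower means further towards the negative; at 1.0 kcal/mol or less apart, two reaction energies are too close to call; right-hand side less left-hand side, taken between the separate, relaxed molecules of the two sides: that is either member's reaction energy; the level B3LYP-D3(BJ)/def2-SVP and electronic energy are common to the four reaction energies.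

Taken in the gas phase, the reaction energy is -7.3 kcal/mol in the 4-chlorophenyl member's case and -8.6 kcal/mol in the 2-furyl member's: a difference of 1.3 kcal/mol, and the 2-furyl member lies lower.

In a conductor-like polarizable continuum model of toluene the 4-chlorophenyl member shows a reaction energy of -8.1 kcal/mol, the 2-furyl member one of -9.3 kcal/mol; the 2-furyl member's reaction energy is the lower of the two, by 1.2 kcal/mol.

Subtracting the 4-chlorophenyl member's reaction energy from the 2-furyl member's gives the energy of a formal exchange: the 2-furyl member's reaction forwards, the 4-chlorophenyl member's backwards.

Putting the conductor-like model of toluene in place of the gas phase shifts the 4-chlorophenyl member's reaction energy by -0.8 kcal/mol and the 2-furyl member's by -0.7 kcal/mol; that takes the difference from -1.3 kcal/mol to -1.2 kcal/mol: a change of 0.1 kcal/mol.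

For 62 pairs from 62 reactions of the class, 0.1 kcal/mol is the median size of a difference's change, 0.7 kcal/mol that of a reaction energy's shift; in eight pairs out of ten the change is 0.3 kcal/mol or less; a lower member is named in the gas phase in 26 pairs; in the conductor-like model of toluene that member stays lower in 25, gives way in none, and the call is too close in 1; this pair is part of that count.

On a further pair from this class, the difference in the gas phase serves as the estimate in the conductor-like model of toluene, to within 0.3 kcal/mol eight times out of ten; the lower member stays the lower in 25 of 26 pairs that can be ranked; single reaction energies are shifted at least twice as much, 0.7 kcal/mol against 0.1 kcal/mol in the median; whether the continuum model is right in itself, these counts do not say.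

The rule, applied to this pair, misses by 0.1 kcal/mol, within the 0.3 kcal/mol allowed; the ranking is the same both times: the 2-furyl member lies lower in the gas phase and in the conductor-like model of toluene.

How often such an estimate holds was counted on some computed cases of the class; for further cases it may hold less often.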